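What barrier and what bond lengths at the transition state belong to the step `CN1CC[N:1](CCCOc2ccc(/C=C/c3cc(=O)c(O)cn3C)cc2)CC1.[CH3:4][Br:9]>>CN1CC[N+:1](CCCOc2ccc(/C=C/c3cc(=O)c(O)cn3C)cc2)([CH3:4])CC1.[Br-:9]`?

The forecaster saw the structures, the bonds that change, the level and the medium, and it saw no number of the calculation. In the drawn structures N1 is a ring nitrogen that carries three carbon substituents, one of them the propyl chain, and C4 is the carbon of the bromomethane bonded to Br9. N1-C4 forms and C4-Br9 breaks, so two neutral molecules on the left give a cation and bromide on the right. As drawn, from left to right, this step is a displacement of halide from an alkyl halide by a tertiary amine.

The forecaster pictured the lone pair of N1 attacking C4 from behind the carbon-bromine bond. The forecaster judged N1 a good nucleophile, since its three alkyl substituents would donate electron density and make it polarisable. The forecaster expected that donation to lower the barrier against the one for ammonia. The second ring nitrogen should mildly lower the nucleophilicity of N1 through field effects. The forecaster thought the chain would add some hindrance at N1, but it judged that attack at an unhindered methyl carbon would tolerate this. It reasoned that the transition state would carry strong charge separation, with two neutral partners becoming a cation and an anion. The forecaster argued that nothing but the partners themselves would stabilise that charge without solvent, and that this would push the barrier up. The forecaster pictured a late transition state with a strongly stretched carbon-bromine bond. It expected the forming nitrogen-carbon bond to stay noticeably longer than in the product.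

Now the calculation. In place of DFT stands OrbMol v2, a neural network potential whose teacher was ωB97M-V/def2-TZVPD; only one starting conformer was followed. Here the level is OrbMol v2 in the gas phase, energies are told in electronic energy and a barrier is measured from the complex of the two partners, save where something else is named. The calculation finds a barrier that comes to 26.2 kcal/mol. The blind forecast of 19.0 kcal/mol for the barrier lies 7.2 kcal/mol under the calculated value.

By bond order is meant the Wiberg bond order from GFN2-xTB, by charge the GFN2-xTB charge, on the potential's geometries. The transition state carries an N1-C4 bond order of 0.38 at the transition state and a C4-Br9 bond order of 0.56. On the carbon-bromine bond, the optimised structures give C4-Br9 at 1.94 Å at the reactant end of the path and C4-Br9 at 2.47 Å at the transition state. The forecast of 2.43 Å for C4-Br9 is 0.04 Å shorter than the calculated value and counts as a hit. For the new bond to N1, the computed geometries give N1-C4 at 1.50 Å at the product end of the path and N1-C4 at 1.96 Å at the transition state. The forecast of 2.10 Å for N1-C4 is 0.14 Å longer than the calculated value and counts as a hit.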